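Bonds to track in `C[CH:5]1[N:2](N)[C:4](=O)[CH2:3]1>>C/[CH:5]=[N:2]\N.O=[C:4]=[CH2:3]`: C5-C3 and N2-C4 break, while C3-C4 and C5-N2 each rise to a double bond. Steps of two public data sets, computed anew, with the same pattern of forming, breaking and order-changing bonds between the same elements make up its class.

Now the reactant, atom by atom, for my own later use. `C[CH:5]1[CH2:3][C:4](=O)[N:2]1N` is a beta-lactam with an amino group on the ring nitrogen. Its ring has four atoms: N2, C4, C3 and C5, with C5 bonded back to N2. N2 carries the amino group outside the ring. C4 is the carbonyl carbon, double-bonded to its oxygen and sitting between N2 and C3. C3 is a methylene with two hydrogens. C5 bears the methyl group and one hydrogen. Neither the amino nitrogen nor the methyl carbon has a label, and no bond to either of them changes.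

Worth keeping straight: this is one molecule falling apart, with no partner involved. The two breaking bonds are opposite sides of the ring and share no atom. The other two sides, C3-C4 and C5-N2, stay in place and become the double bonds. No bond forms between atoms that were unbonded in the reactant. At the saddle point, the reacting atoms form a ring of four atoms.

Two molecules come out. One is the ketene `[CH2:3]=[C:4]=O`, with the C3-C4 double bond: C4 still holds its oxygen, and C3 is now a terminal methylene end. The other is the hydrazone `C/[CH:5]=[N:2]\N`, with the C5-N2 double bond, drawn with the methyl group and the amino group cis across it.

Both barriers are electronic energies in the gas phase, counted from the minimum at the reactant end of the path, on geometries from B3LYP-D3(BJ)/def2-SVP.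

+1.1 kcal/mol: by so much this step's barrier moves from M06-2X/def2-TZVP, 64.0 kcal/mol, to ωB97M-V/def2-TZVP, 65.1 kcal/mol.

Among the 85 steps of its class computed alike the median move is +0.6 kcal/mol; between -0.3 kcal/mol and +1.7 kcal/mol lie eight of ten: this step lies inside that span.

The barrier at M06-2X/def2-TZVP with the class's median added came within 1.1 kcal/mol of the barrier at ωB97M-V/def2-TZVP in eight of ten or more of these steps: allow for as much on a next step of the class.

On this step itself 64.0 kcal/mol with the median added gives 64.6 kcal/mol, 0.5 kcal/mol from the 65.1 kcal/mol at ωB97M-V/def2-TZVP: within that allowance; taken as it is, the barrier at M06-2X/def2-TZVP misses that at ωB97M-V/def2-TZVP by 1.1 kcal/mol; this step is one of the 85 steps counted.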